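`N[CH:3]1N[C:2]1(O)[OH:5].C[CH:9]=[CH2:1]`

Start with the ring of six atoms in which the bonds change at the saddle point, C1, C9, C3, C2, O5 and H5, and with the reaction it belongs to: `N[CH:3]1N[C:2]1(O)[OH:5].C[CH:9]=[CH2:1]>>C[CH:9]([CH3:1])[CH:3](N)N[C:2](O)=[O:5]`. The class of this step gathers steps that start from two molecules, drawn from a public data set and recomputed at one level, in each of which, as here, a carbon-carbon bond forms, a carbon-hydrogen bond forms, a carbon-carbon bond breaks, a hydrogen-oxygen bond breaks, a carbon-oxygen single bond becomes a double bond and a carbon-carbon double bond becomes a single bond. Of a structure only the changing bonds, and which of them have an atom in common, decide on membership; 10 non-hydrogen atoms is the largest member's size.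

What are the two molecules, then? One, `N[CH:3]1N[C:2]1(O)[OH:5]`, is a three-membered ring of C2, C3 and a nitrogen. You find an amino group and a hydrogen on C3, and two hydroxyl groups on C2; one of those hydroxyl groups is O5-H5. The other molecule, `[CH2:1]=[CH:9]C`, is propene: C9 carries the methyl group and a hydrogen, and C1 is the methylene end of the double bond.

Which bonds change? In the ring, C3-C2 breaks, and the three-membered ring opens. C3-C9 forms, joining a ring carbon to the inner carbon of the double bond. O5-H5 breaks and C1-H5 forms, which places the hydroxyl hydrogen on the methylene end. C9-C1 drops to a single bond, and C2-O5 rises to a double bond.

And what do you hold in the product? An open chain. C1 is now a methyl group, and C9 bears two methyl groups, a hydrogen and C3. C3 bears the amino group, the nitrogen, a hydrogen and C9. C2 is a carbonyl carbon with O5, the other hydroxyl group and that nitrogen.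

One level throughout, B3LYP-D3(BJ)/def2-SVP, gas phase, geometries and harmonic frequencies included; in this class two molecules meet at the saddle point; each barrier is taken from the separated molecules. No vibration is ever at rest; what all of them keep at absolute zero is the zero-point energy, and its change enters the barrier. In electronic energy the barrier is 32.0 kcal/mol, with zero-point energy 30.5 kcal/mol: this step's correction comes to -1.5 kcal/mol. Among 67 steps of this class the correction runs from -3.3 kcal/mol to -1.3 kcal/mol in four cases of five, with -2.2 kcal/mol as its median; the step told here lies inside that range. To estimate a further step of this class, take 2.2 kcal/mol off its electronic barrier and expect to be within 1.1 kcal/mol, as for at least four in five counted steps. Applied here the rule yields 29.8 kcal/mol, the calculation 30.5 kcal/mol; that leaves 0.7 kcal/mol, which is inside the margin. B3LYP-D3(BJ)/def2-SVP puts this step's electronic barrier too low: on the same geometries ωB97M-V/def2-TZVP gives 42.5 kcal/mol.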